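`C[S@:6](=[O:9])[C@:3]1(C2CCCC2)CC[CH2:7]1`

H7-O9 forms, H7-C7 breaks and C3-S6 breaks in the step to read here: `C[S@:6](=[O:9])[C@:3]1(C2CCCC2)CC[CH2:7]1>>C[S:6][OH:9].C1CCC([C:3]2=[CH:7]CC2)C1`. The step drawn here, read from left to right, is a sulfoxide syn elimination.

Start with what the drawing gives. The reactant `C[S@](=O)C1(C2CCCC2)CCC1` has a four-membered ring carrying a five-membered ring as a substituent. C3 is the ring carbon that carries that substituent, and it also carries S6. S6 holds O9 and a methyl group. C7 is the ring carbon next to C3, and H7 is one of its two hydrogens. The atoms in play are O9, S6, C3, C7 and H7: H7 has to move from C7 to O9, and S6 has to come off C3. On the right, O9 holds the former H7 and stays on S6, which keeps its methyl group: that fragment is `CSO`. C7-C3 rises to a double bond, and S6-O9 drops to a single bond. The hydrocarbon on the right is `C1=C(C2CCCC2)CC1`. That product keeps its four-membered ring and its five-membered ring. The methyl group and the five-membered ring come through the step as they went in.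

What I want to know from a path like this is plain: how high the top stands, where along the way it lies, and how the two bonds to H7 move against each other. For the numbers, energies are given in electronic energy at B3LYP-D3(BJ)/def2-SVP in the gas phase and a barrier is counted from the minimum at the reactant end of the path, unless something else is named, and the bond orders are of Wiberg's kind, in the IAO basis.

Now walk along the path and keep an eye on H7, O9, C7 and S6: 50% into the stretch of the path in which the bonds change, the electronic energy at B3LYP-D3(BJ)/def2-SVP in the gas phase stands at 24.9 kcal/mol above the minimum at the reactant end of the path; H7-O9 is 1.42 Å long (bond order 0.27), H7-C7 is 1.21 Å long (0.63), C3-S6 is 2.49 Å long (0.42).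

How high does the path go? The calculation finds a 25.9 kcal/mol barrier at B3LYP-D3(BJ)/def2-SVP in the gas phase, in electronic energy, above the minimum at the reactant end of the path. Recomputed on the same geometry, the step has a 38.3 kcal/mol barrier at ωB97M-V/def2-TZVP//B3LYP-D3(BJ)/def2-SVP in the gas phase, in electronic energy, above the minimum at the reactant end of the path.

Where does the transition state lie? The transition state lies at 54% of the stretch of the path in which the bonds change. How much of the bond change is done by then? The three forming and breaking bonds have made 53% of their change in bond order at the transition state, on average: by that measure (under 40% early, over 60% late) it is central; where it lies on the way, in per cent of the stretch, is another measure.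

Do H7-C7 and H7-O9 change one after the other, or as a pair? Along the path H7-C7 and H7-O9 change together. And how do H7-C7 and H7-O9 stand at the transition state? H7-C7 and H7-O9 are about equally far along at the transition state.

Now O9, C7 and S6 once more: 96% into the stretch of the path in which the bonds change, the electronic energy at B3LYP-D3(BJ)/def2-SVP in the gas phase stands at 12.5 kcal/mol above the minimum at the reactant end of the path; H7-O9 is 0.99 Å long (bond order 0.78), H7-C7 is 1.88 Å long (0.08), C3-S6 is 2.86 Å long (0.06).

From the point at 96% of that stretch the energy has 5.3 kcal/mol yet to fall to the minimum at the product end of the path. The step has a 7.2 kcal/mol reaction energy at B3LYP-D3(BJ)/def2-SVP in the gas phase, in electronic energy, between the minima at the two ends of the path. A basis as small as def2-SVP describes oxidised sulfur poorly. With the geometries unchanged, a better level, ωB97M-V/def2-TZVP, gives this step a reaction energy of +16.4 kcal/mol.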